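A: As drawn in `C/[N:9]=[CH:6]/[CH:7]=[C:3](/c1ccoc1)[O:8][SiH:5](C)C>>C[N:9](/[CH:6]=[CH:7]\[C:3](c1ccoc1)=[O:8])[SiH:5](C)C`, N9-Si5 has to form and O8-Si5 has to break.

B: And the atoms between O8 and N9?

A: C3-O8 rises to a double bond, C6-C7 rises to a double bond, N9-C6 drops to a single bond, and C7-C3 drops to a single bond.

B: As drawn, from left to right, this step is a 1,5-shift of a silyl group from oxygen to nitrogen.

A: So silicon has to travel from O8 to N9.

B: How high does the saddle point stand above the reactant, and how many numbers can claim the name of barrier?

A: Take the convention to begin with. Unless something else is named, an energy here is an electronic energy at ωB97M-V/def2-TZVP on geometries from B3LYP-D3(BJ)/def2-SVP in the gas phase, and a barrier is counted from the reactant at its lowest located minimum. On that footing, the calculation gives a barrier in electronic energy above the reactant at its lowest located minimum at ωB97M-V/def2-TZVP//B3LYP-D3(BJ)/def2-SVP in the gas phase that comes to 2.9 kcal/mol.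

B: What happens once zero-point energy comes in?

A: The step then shows a barrier in electronic energy with zero-point energy above the reactant at its lowest located minimum at ωB97M-V/def2-TZVP//B3LYP-D3(BJ)/def2-SVP in the gas phase that comes to 3.3 kcal/mol. Going from electronic energy to electronic energy with zero-point energy at B3LYP-D3(BJ)/def2-SVP in the gas phase moves the barrier, counted from the reactant at its lowest located minimum, by 0.4 kcal/mol, which counts as about the same.

B: And enthalpy?

A: Here we find a barrier in enthalpy above the reactant at its lowest located minimum at ωB97M-V/def2-TZVP//B3LYP-D3(BJ)/def2-SVP in the gas phase that comes to 2.6 kcal/mol. Going from electronic energy to enthalpy at B3LYP-D3(BJ)/def2-SVP in the gas phase moves the barrier, counted from the reactant at its lowest located minimum, by 0.3 kcal/mol, which counts as about the same.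

B: What exactly is the free energy of activation?

A: It is the gap between the saddle point and the reactant that enters the rate constant of the step.

B: What is its value for this silyl shift?

A: The harmonic treatment yields a barrier in free energy (harmonic, 1 atm) above the reactant at its lowest located minimum at ωB97M-V/def2-TZVP//B3LYP-D3(BJ)/def2-SVP in the gas phase that comes to 4.4 kcal/mol. Going from electronic energy to free energy (harmonic, 1 atm) at B3LYP-D3(BJ)/def2-SVP in the gas phase raises the barrier, counted from the reactant at its lowest located minimum, by 1.5 kcal/mol.

B: How do the low modes and the standard state enter?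

A: Treating the low modes separately yields a barrier in free energy (low modes after Grimme, 1 atm) above the reactant at its lowest located minimum at ωB97M-V/def2-TZVP//B3LYP-D3(BJ)/def2-SVP in the gas phase that comes to 4.1 kcal/mol. Going from electronic energy to free energy (low modes after Grimme, 1 atm) at B3LYP-D3(BJ)/def2-SVP in the gas phase raises the barrier, counted from the reactant at its lowest located minimum, by 1.2 kcal/mol. The other standard state brings a barrier in free energy (harmonic, 1 M) above the reactant at its lowest located minimum at ωB97M-V/def2-TZVP//B3LYP-D3(BJ)/def2-SVP in the gas phase that comes to 4.4 kcal/mol and a barrier in free energy (low modes after Grimme, 1 M) above the reactant at its lowest located minimum at ωB97M-V/def2-TZVP//B3LYP-D3(BJ)/def2-SVP in the gas phase that comes to 4.1 kcal/mol.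

B: Now keep the geometries and vary the functional. What does each one give?

A: With the saddle point and the minima on both sides kept as optimised at B3LYP-D3(BJ)/def2-SVP, the barrier in electronic energy above the reactant at its lowest located minimum in the gas phase comes to 2.6 kcal/mol at B3LYP-D3(BJ)/def2-SVP, 3.8 kcal/mol at M06-2X/6-311+G(d,p), 1.4 kcal/mol at PBE0-D3(BJ)/def2-TZVP, 2.4 kcal/mol at ωB97X-D/def2-SVP and 2.9 kcal/mol at ωB97M-V/def2-TZVP.

B: Set each against the level of the geometries.

A: Set against B3LYP-D3(BJ)/def2-SVP, M06-2X/6-311+G(d,p)//B3LYP-D3(BJ)/def2-SVP raises the barrier, counted from the reactant at its lowest located minimum, by 1.2 kcal/mol, both in electronic energy in the gas phase. Set against B3LYP-D3(BJ)/def2-SVP, PBE0-D3(BJ)/def2-TZVP//B3LYP-D3(BJ)/def2-SVP lowers the barrier, counted from the reactant at its lowest located minimum, by 1.2 kcal/mol, both in electronic energy in the gas phase. Set against B3LYP-D3(BJ)/def2-SVP, ωB97X-D/def2-SVP//B3LYP-D3(BJ)/def2-SVP moves the barrier, counted from the reactant at its lowest located minimum, by 0.2 kcal/mol, which counts as about the same, both in electronic energy in the gas phase.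

B: Where does the step lead?

A: The path ends with a reaction energy of -0.9 kcal/mol in electronic energy between the minima at the two ends of the path at ωB97M-V/def2-TZVP//B3LYP-D3(BJ)/def2-SVP in the gas phase. The calculation also gives a reaction energy of -1.3 kcal/mol in electronic energy between the minima at the two ends of the path at B3LYP-D3(BJ)/def2-SVP in the gas phase.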